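For the step `c1ccc([C:9]#[N+:1][S-:8])cc1.C[C:4](C)=[CH2:3]>>C[C:4]1(C)[C:9](c2ccccc2)=[N:1][S:8][CH2:3]1`, how high is the barrier and what does the transition state look like?

The forecaster reasoned that no bond would break outright in this step. It concluded that the step should be strongly exothermic and that the transition state should therefore be early.

The drawn structures give the frame for that thought. The step drawn here, read from left to right, is a 1,3-dipolar cycloaddition of a nitrile sulfide to an alkene. Partner A is `[S-:8][N+:1]#[C:9]c1ccccc1`, which bears N1, S8 and C9, and partner B is `[CH2:3]=[C:4](C)C`, which bears C3 and C4. C9 carries the phenyl group and is triple-bonded to N1, which is joined to S8. N1 bears the formal positive charge and S8 the formal negative charge. C4 carries two methyl groups and is double-bonded to the methylene carbon C3. The new bonds are C9-C4 and S8-C3, and C4-C3 drops to a single bond. The product `C[C:4]1(C)[CH2:3][S:8][N:1]=[C:9]1c1ccccc1` has a five-membered ring, and in it C9 and N1 share a double bond.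

The forecaster expected both new bonds to be long at that early point. It reasoned that sulfur would reach the methylene carbon C3 as the softer and larger end of the dipole. The large radius of sulfur should keep S8-C3 long as a distance. The forecaster argued that C9-C4 would form against a penalty, with the phenyl-bearing C9 coming onto the carbon that carries two methyl groups. It guessed a distance for each bond on these lines, with the sulfur bond the longer of the two.

For the barrier, the forecaster reasoned that a short-lived high-energy dipole would face this alkene across a small frontier gap. It expected the methyl groups on C4 to help by raising the donor orbital of the alkene. It judged that the approach of C9 to C4 would take some of that help back. The forecaster concluded that these effects would balance at one figure for the electronic barrier.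

Now the calculation. Partner A has the HOMO of partner A at -5.7 eV at B3LYP-D3(BJ)/def2-SVP and the LUMO of partner A at -1.9 eV at B3LYP-D3(BJ)/def2-SVP. Partner B has the HOMO of partner B at -6.7 eV at B3LYP-D3(BJ)/def2-SVP and the LUMO of partner B at 0.5 eV at B3LYP-D3(BJ)/def2-SVP. The gap from the HOMO of partner B to the LUMO of partner A at B3LYP-D3(BJ)/def2-SVP, 4.8 eV, is smaller than the gap from the HOMO of partner A to the LUMO of partner B at B3LYP-D3(BJ)/def2-SVP, 6.3 eV.

For the energies that come next, unless the sentence names something else, read every energy as electronic energy at ωB97M-V/def2-TZVP on geometries from B3LYP-D3(BJ)/def2-SVP in the gas phase and every barrier as measured from the separated molecules. The step has a barrier of 13.7 kcal/mol in electronic energy above the separated molecules at ωB97M-V/def2-TZVP//B3LYP-D3(BJ)/def2-SVP in the gas phase. The blind forecast of 13.0 kcal/mol for the barrier in electronic energy above the separated molecules at ωB97M-V/def2-TZVP//B3LYP-D3(BJ)/def2-SVP in the gas phase turned out 0.7 kcal/mol too low, which counts as a hit. The step as a whole carries a reaction energy of -47.3 kcal/mol in electronic energy between the separate, relaxed molecules of the two sides at ωB97M-V/def2-TZVP//B3LYP-D3(BJ)/def2-SVP in the gas phase.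

The path runs in one stage. Turning to the geometry, the optimised transition state has a C9-C4 distance of 2.29 Å at the transition state. The forecast of 2.35 Å for C9-C4 turned out 0.06 Å too long, which counts as a hit. On the sulfur side, the same structure has an S8-C3 distance of 2.60 Å. The forecast of 2.45 Å for S8-C3 turned out 0.15 Å too short, which counts as a hit. The ring closes with a C9-C4 distance of 1.55 Å at the product end of the path and an S8-C3 distance of 1.84 Å.

Charges are IAO charges and bond orders are Wiberg bond orders in the IAO basis, at B3LYP-D3(BJ)/def2-SVP. The path takes S8 from a charge of -0.10 e on S8 at the reactant end of the path to a charge of 0.05 e on S8 at the transition state. C9 runs from a charge of 0.12 e on C9 at the reactant end of the path to a charge of 0.09 e on C9 at the transition state. The partners carry a net charge of 0.01 e on partner A at the transition state and a net charge of -0.01 e on partner B at the transition state.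

The forming bonds show C9-C4 with a bond order of 0.28 at the transition state and S8-C3 with a bond order of 0.32. Beside them stand C9-N1 with a bond order of 2.13 and C4-C3 with a bond order of 1.57. C9-C4 stands at 29% of its change in bond order, and S8-C3 stands at 33% of its change in bond order. S8-C3 and C9-C4 are about equally far along at the transition state. On average the two forming bonds stand at 31% of their change in bond order at the transition state. The blind forecast that the transition state would be early holds: the transition state is early.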